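The question is this: when the three-nitrogen chain closes onto the alkyne, what does the transition state look like, and how high is the barrier?

The forecaster could see the structures, the bonds that change, the level and the medium. It could see no energy, no distance and no charge from the calculation. Partner A is `[NH:9]=[NH+:7][NH-:2]`, which bears N2, N7 and N9, and partner B is `[CH:5]#[C:4]OC`, which bears C4 and C5. Read from the drawing, N2 carries the formal negative charge, N7 carries the formal positive charge and N9 is doubly bonded to N7. C4 bears the methoxy group, C5 bears a hydrogen, and a triple bond joins the two carbons. The bonds N9-C5 and N2-C4 form, and the product holds a ring of five atoms. As drawn, N9-N7 drops to a single bond and C5-C4 drops to a double bond.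

The forecaster reasoned that the lone pair on the methoxy oxygen would push density onto C5 and would leave C4 relatively electron poor. It mistook N2 for the nucleophilic end of the chain and N9 for the electrophilic end, though the two ends are equivalent by resonance. On that premise, the forecaster expected the pairing of N2 with C4 and of N9 with C5 to join the best donor to the best acceptor. It therefore expected N2-C4 to be clearly the shorter of the two distances at the transition state, while N9-C5 should still be long. The forecaster judged the chain to be a high-energy, charge-separated species that should be a very willing partner. It reasoned that the push from the methoxy oxygen would lower the barrier further. The forecaster expected an early transition state because the reactant pair should lie high in energy relative to the ring that forms. Both forming bonds should then still be long at the saddle point.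

The calculation takes up these points one at a time, beginning with the shape of the path. In the calculation, the path runs in one stage.

The geometry of the saddle point comes next. The optimised structure has an N9-C5 distance of 2.36 Å at the transition state. The forecast of 2.50 Å for N9-C5 is 0.14 Å longer than the calculated value and counts as a hit. The second forming bond appears with an N2-C4 distance of 1.99 Å. The forecast of 2.15 Å for N2-C4 is 0.16 Å longer than the calculated value. For comparison, the ring of the product has an N9-C5 distance of 1.45 Å at the product end of the path and an N2-C4 distance of 1.41 Å.

Distances alone leave open how much bonding is present, and for that the electrons have to be counted. Here, by bond order is meant the Wiberg bond order in the IAO basis, by charge the IAO charge, at B3LYP-D3(BJ)/def2-SVP. The two forming bonds show N9-C5 with a bond order of 0.29 at the transition state and N2-C4 with a bond order of 0.39. Beside them stand N9-N7 with a bond order of 1.41, C5-C4 with a bond order of 2.38 and N7-N2 with a bond order of 1.29.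

How far have the forming bonds come? N9-C5 stands at 29% of its change in bond order, and N2-C4 stands at 36% of its change in bond order. The two forming bonds have made 33% of their change in bond order on average, with a synchronicity of 0.89 at the transition state. The blind forecast that the transition state would be early holds: this is an early transition state.

The separate partners can be compared through their frontier orbitals, where the gap from the HOMO of partner B to the LUMO of partner A at B3LYP-D3(BJ)/def2-SVP, 5.8 eV, is smaller than the gap from the HOMO of partner A to the LUMO of partner B at B3LYP-D3(BJ)/def2-SVP, 7.7 eV. Which way does charge move between them on the path? Partner A has given up 0.11 e of charge at the transition state, and partner B has taken up 0.11 e of charge at the transition state.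

That leaves the energies, and a convention is needed for them: energies are given in electronic energy with zero-point energy at ωB97M-V/def2-TZVP//B3LYP-D3(BJ)/def2-SVP in the gas phase, unless something else is named, and a barrier is counted from the separated molecules. For the whole step the calculation has a reaction energy in electronic energy with zero-point energy between the separate, relaxed molecules of the two sides at ωB97M-V/def2-TZVP//B3LYP-D3(BJ)/def2-SVP in the gas phase that comes to -57.2 kcal/mol. The height of the saddle point is the last question of the answer. The barrier in electronic energy with zero-point energy above the separated molecules in the gas phase, always with the saddle point and the minima on both sides as optimised at B3LYP-D3(BJ)/def2-SVP, comes to 11.5 kcal/mol at B3LYP-D3(BJ)/def2-SVP, 16.3 kcal/mol at B3LYP/6-31G(d), 14.2 kcal/mol at M06-2X/6-311+G(d,p), 9.9 kcal/mol at PBE0-D3(BJ)/def2-SVP and 15.2 kcal/mol at ωB97M-V/def2-TZVP. The blind forecast of 9.0 kcal/mol for the barrier in electronic energy with zero-point energy above the separated molecules at ωB97M-V/def2-TZVP//B3LYP-D3(BJ)/def2-SVP in the gas phase lies 6.2 kcal/mol under the calculated value.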